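`CC[C@@:4](C1OCCO1)([C:2](=[O:7])[O-:6])[N+:1](=O)[O-:3]`

I start at C4. It carries an ethyl group, a dioxolane ring joined through its acetal carbon, the nitro nitrogen N1 and the carboxylate carbon C2. There is no hydrogen on it. C2 carries O7 and O6, and the negative charge is drawn on O6. N1 bears a formal positive charge, with O3 as its negatively charged oxygen and one more oxygen doubly bonded. So this anion has a carboxylate group and a nitro group on one carbon.

I write the step down: `CC[C@@:4](C1OCCO1)([C:2](=[O:7])[O-:6])[N+:1](=O)[O-:3]>>CC/[C:4](C1OCCO1)=[N+:1](\[O-])[O-:3].[C:2](=[O:7])=[O:6]`.

The step drawn here, read from left to right, is a loss of carbon dioxide from a nitroacetate anion.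

I read the changes off the drawing. C2-C4 breaks. C4-N1 rises to a double bond. O6-C2 rises to a double bond, and C2 leaves as carbon dioxide. On the right the ethyl group and the ring stay on C4, and N1 carries two negatively charged oxygens.

What should this cost? The forecaster reasoned that the electron pair of the breaking bond would stay on C4 and pass into the nitro group. The forecaster judged the nitro group to be the key acceptor. It thought the carboxylate a poor leaving group until the carbon-carbon bond had stretched. It expected the nitro group to bring the barrier down and the poor leaving group to keep it up. The forecaster expected the reaction energy to come out negative because the anion on the right would be well delocalized.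

Now I need an energy. Unless the sentence names something else, read every energy as electronic energy at ωB97M-V/def2-TZVP on geometries from B3LYP-D3(BJ)/ma-def2-SVP (with p functions on hydrogen) in a conductor-like polarizable continuum model of water and every barrier as measured from the reactant at its lowest located minimum; the geometries were optimised in that medium too.

How high is the climb? The calculation gives a barrier of 15.3 kcal/mol above the reactant at its lowest located minimum, in electronic energy at ωB97M-V/def2-TZVP//B3LYP-D3(BJ)/ma-def2-SVP (with p functions on hydrogen) in a conductor-like polarizable continuum model of water. The blind forecast of 22.0 kcal/mol for the barrier in electronic energy above the reactant at its lowest located minimum at ωB97M-V/def2-TZVP//B3LYP-D3(BJ)/ma-def2-SVP (with p functions on hydrogen) in a conductor-like polarizable continuum model of water came out 6.7 kcal/mol too high.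

That is one number for one saddle point. I commit to it and go through the other kinds of energy in turn. Vibration comes in at the next stage, where I read a barrier of 13.5 kcal/mol above the reactant at its lowest located minimum, in electronic energy with zero-point energy at ωB97M-V/def2-TZVP//B3LYP-D3(BJ)/ma-def2-SVP (with p functions on hydrogen) in a conductor-like polarizable continuum model of water.

The enthalpy of activation is the enthalpy difference between the saddle point and the reactant: the electronic energy difference plus the thermal and pressure-volume terms of each. For this kind the calculation has a barrier of 13.8 kcal/mol above the reactant at its lowest located minimum, in enthalpy at ωB97M-V/def2-TZVP//B3LYP-D3(BJ)/ma-def2-SVP (with p functions on hydrogen) in a conductor-like polarizable continuum model of water.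

Then free energy, the kind I would reach for next. Here the step needs a barrier of 12.3 kcal/mol above the reactant at its lowest located minimum, in free energy (harmonic, 1 atm) at ωB97M-V/def2-TZVP//B3LYP-D3(BJ)/ma-def2-SVP (with p functions on hydrogen) in a conductor-like polarizable continuum model of water.

The treatment of the low modes is a choice of its own. That choice gives a barrier of 12.9 kcal/mol above the reactant at its lowest located minimum, in free energy (low modes after Grimme, 1 atm) at ωB97M-V/def2-TZVP//B3LYP-D3(BJ)/ma-def2-SVP (with p functions on hydrogen) in a conductor-like polarizable continuum model of water.

The standard state is the last switch. With harmonic modes I note a barrier of 12.3 kcal/mol above the reactant at its lowest located minimum, in free energy (harmonic, 1 M) at ωB97M-V/def2-TZVP//B3LYP-D3(BJ)/ma-def2-SVP (with p functions on hydrogen) in a conductor-like polarizable continuum model of water. With the low modes treated after Grimme I note a barrier of 12.9 kcal/mol above the reactant at its lowest located minimum, in free energy (low modes after Grimme, 1 M) at ωB97M-V/def2-TZVP//B3LYP-D3(BJ)/ma-def2-SVP (with p functions on hydrogen) in a conductor-like polarizable continuum model of water.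

Now the starting point of the count. The path has a minimum of its own at its reactant end, and from there I count a barrier of 15.4 kcal/mol above the minimum at the reactant end of the path, in electronic energy at ωB97M-V/def2-TZVP//B3LYP-D3(BJ)/ma-def2-SVP (with p functions on hydrogen) in a conductor-like polarizable continuum model of water.

Where does the step lead?

The path ends on a reaction energy that comes to 4.7 kcal/mol between the minima at the two ends of the path, in electronic energy at B3LYP-D3(BJ)/ma-def2-SVP (with p functions on hydrogen) in a conductor-like polarizable continuum model of water.

The step carries a reaction energy that comes to 7.2 kcal/mol between the minima at the two ends of the path, in electronic energy at ωB97M-V/def2-TZVP//B3LYP-D3(BJ)/ma-def2-SVP (with p functions on hydrogen) in a conductor-like polarizable continuum model of water.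

The calculation shows a reaction energy that comes to 10.9 kcal/mol between the separate, relaxed molecules of the two sides, in electronic energy at ωB97M-V/def2-TZVP//B3LYP-D3(BJ)/ma-def2-SVP (with p functions on hydrogen) in a conductor-like polarizable continuum model of water.

The blind forecast of -10.0 kcal/mol for the reaction energy in electronic energy between the separate, relaxed molecules of the two sides at ωB97M-V/def2-TZVP//B3LYP-D3(BJ)/ma-def2-SVP (with p functions on hydrogen) in a conductor-like polarizable continuum model of water came out 20.9 kcal/mol too low.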